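In `C/[N:9]=[N+:1](\C)[N-:6]C(=O)C(F)(F)F` three nitrogens form a chain. The central atom N1 carries a methyl group and the formal positive charge. N9, at one end, carries a methyl group and is drawn with a double bond to N1. N6, at the other end, carries the trifluoroacetyl group and the formal negative charge. In `CC(C)[C:5]#[CH:3]` the triple bond joins C5, which bears the isopropyl group, to C3, which bears a hydrogen. Each end of the chain can reach either alkyne carbon, and two ways of closing a ring are open.

Path 2 is `C/[N:9]=[N+:1](\C)[N-:6]C(=O)C(F)(F)F.CC(C)[C:5]#[CH:3]>>CC(C)[C:5]1=[CH:3][N:6](C(=O)C(F)(F)F)[N:1](C)[N:9]1C`: N9-C5 and N6-C3 form, and in the product `CC(C)[C:5]1=[CH:3][N:6](C(=O)C(F)(F)F)[N:1](C)[N:9]1C` the trifluoroacetyl group stands on the ring nitrogen bonded to C3. Path 1 is `C/[N:9]=[N+:1](\C)[N-:6]C(=O)C(F)(F)F.CC(C)[C:5]#[CH:3]>>CC(C)[C:5]1=[CH:3][N:9](C)[N:1](C)[N:6]1C(=O)C(F)(F)F`: N9-C3 and N6-C5 form, and in `CC(C)[C:5]1=[CH:3][N:9](C)[N:1](C)[N:6]1C(=O)C(F)(F)F` the trifluoroacetyl group stands on the ring nitrogen bonded to the isopropyl-bearing carbon. On both paths two bonds form, and the ring of each product has five atoms. N1 stands in that ring between N9 and N6 and keeps its methyl group. N9-N1 drops to a single bond on both paths, and the triple bond between C3 and C5 becomes the double bond of the ring.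

From these structures the forecaster reasoned that the trifluoroacetyl group would make N6 the most encumbered end of the chain. It reasoned that this group would also drain the negative charge of N6 into the carbonyl and leave N6 the least nucleophilic end. The forecaster expected C5 to be encumbered by the branched isopropyl group, while it expected C3 to be open. The forecaster thought that C3 would carry the larger share of the high-lying filled orbital. The forecaster argued that path 1 would place the two largest groups on the new bond N6-C5. The forecaster argued that path 2 would pair large with small on both new bonds. It reasoned that path 2 would also pair the more electron-poor nitrogen with the more electron-rich alkyne carbon. The forecaster expected that path 2 would have the lower barrier, and it expected a clear gap between the two paths.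

Unless something else is named, an energy here is an electronic energy at ωB97M-V/def2-TZVP on geometries from B3LYP-D3(BJ)/def2-SVP in the gas phase, and a barrier is counted from the separated molecules. On the two barriers, the blind forecast that path 2 would have the lower barrier does not hold: the barrier in electronic energy above the separated molecules at ωB97M-V/def2-TZVP//B3LYP-D3(BJ)/def2-SVP in the gas phase on path 2, 12.5 kcal/mol, is higher than that on path 1, 11.3 kcal/mol. The blind forecast of 2.0 kcal/mol for the gap by which path 2 would lie below the other, both barriers taken in electronic energy above the separated molecules at ωB97M-V/def2-TZVP//B3LYP-D3(BJ)/def2-SVP in the gas phase, came out 3.2 kcal/mol too large. In the calculation, the barrier in electronic energy above the separated molecules at ωB97M-V/def2-TZVP//B3LYP-D3(BJ)/def2-SVP in the gas phase of path 2 lies 1.2 kcal/mol above that of path 1, and path 1 is favoured over path 2, of the paths computed. The two ring products can be set side by side as well: the reaction energy in electronic energy between the separate, relaxed molecules of the two sides at ωB97M-V/def2-TZVP//B3LYP-D3(BJ)/def2-SVP in the gas phase on path 2, -61.8 kcal/mol, is higher than that on path 1, -63.3 kcal/mol.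

Where do the new bonds stand at the two saddle points? The charges are IAO charges and the bond orders are of Wiberg's kind, in the IAO basis, at B3LYP-D3(BJ)/def2-SVP. The optimised saddle point of path 2 shows 2.15 Å for N9-C5 and 2.15 Å for N6-C3 at the transition state of path 2. N9-C5 and N6-C3 are about equally far along at the transition state of path 2. The other saddle point has its own pair of distances: N6-C5 at the transition state of path 1, 2.29 Å, is longer than N9-C3, 2.06 Å. On the position of these structures along the two paths, the transition state is early in both paths.

The charges come next, beginning with the two nitrogen ends of the chain: the two paths are about the same in the charge on N9 and the charge on N6, all at the transition state. The alkyne carbons remain to be compared. Path 1 has a charge of -0.23 e on C3 at the transition state of path 1 and a charge of 0.01 e on C5. Path 2 has a charge of -0.21 e on C3 at the transition state of path 2 and a charge of -0.03 e on C5. For the level of the geometries, the barrier in electronic energy above the separated molecules at B3LYP-D3(BJ)/def2-SVP in the gas phase on path 2, 5.8 kcal/mol, is higher than that on path 1, 4.4 kcal/mol.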